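`C[C:3]1=[CH:4][CH2:1][S:10](=O)(=O)[CH2:8][CH:6]=[C:9]1CC#N`

Take C1-S10 and C8-S10 in `C[C:3]1=[CH:4][CH2:1][S:10](=O)(=O)[CH2:8][CH:6]=[C:9]1CC#N>>C/[C:3]([CH:4]=[CH2:1])=[C:9](\CC#N)[CH:6]=[CH2:8].O=[S:10]=O`: what happens to them, and what gets made?

As drawn, from left to right, this step is a cheletropic loss of sulfur dioxide from a 2,7-dihydrothiepine 1,1-dioxide to a hexa-1,3,5-triene whose middle double bond is cis along the chain. In the triene that forms, the chain runs cis through the middle double bond, so the two other groups on that bond, one of them a methyl group, stand cis to each other; whether the bond is labelled E or Z depends only on the priority ranks of its groups.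

You can count seven ring atoms in the reactant: S10, C1, C4, C3, C9, C6 and C8. Both C1-S10 and C8-S10 break, and S10 leaves with its two oxygen atoms. What gets made? You will find no new link between atoms that were apart; each new bond is a second bond between neighbours. C1-C4 rises to a double bond, C3-C9 rises to a double bond, and C6-C8 rises to a double bond. C4-C3 and C9-C6 each drop to a single bond. The open chain runs C1, C4, C3, C9, C6, C8, with C1 and C8 as its two methylene ends. What sits on these atoms? C1 and C8 each carry two hydrogen atoms, and C4 and C6 one each. C3 carries a methyl group. C9 carries a methylene group that bears the cyano group.

All barriers rest on electronic energies from B3LYP-D3(BJ)/def2-SVP; barriers are heights above the reactant at its lowest located minimum; the geometries are those optimised in the gas phase, and a solvent model enters by single-point energies on them. In the gas phase this step's barrier is 23.0 kcal/mol; in a conductor-like polarizable continuum model of toluene it is 23.7 kcal/mol, and the shift is +0.7 kcal/mol. Taking the 137 counted steps of the class together, a median shift of +0.6 kcal/mol is found, and a span of +0.1 kcal/mol to +0.8 kcal/mol for eight of ten; this step, itself counted, lies within that span. If a further step of this class is in question, the class's rule gives that step's barrier in the conductor-like model of toluene as the one in the gas phase plus 0.6 kcal/mol, the margin being 0.5 kcal/mol, the span's greatest distance from the median; the margin speaks of the shift alone and leaves open whether the continuum model is right; the margin of this class is larger than half of its median shift (0.5 kcal/mol against 0.6 kcal/mol): in eight of ten counted steps the barrier shifts the same way, by +0.1 kcal/mol at one end and +0.8 kcal/mol at the other. With this step's own numbers the rule reads 23.0 kcal/mol plus 0.6 kcal/mol, or 23.6 kcal/mol, while the conductor-like model of toluene gives 23.7 kcal/mol; the gap, 0.1 kcal/mol, lies inside the margin; with nothing added the gap would be 0.7 kcal/mol. This step's gas-phase barrier is better taken from ωB97M-V/def2-TZVP, which on the same geometries gives 40.2 kcal/mol.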